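What does one group do to the step `FC(F)(F)OC[C@@:9]1([Cl:2])[N:8]=[N:6]1>>FC(F)(F)OC[C:9][Cl:2].[N:8]#[N:6]` when the trifluoromethoxy group is exchanged for the tert-butyl group of `CC(C)(C)C[C:9]1([Cl:2])[N:8]=[N:6]1`? Both reactants carry the same three-membered ring of one carbon and two nitrogens. C9 is the ring carbon; it holds Cl2 and a methylene carbon besides N8 and N6. Each ring bond is a single bond from C9 to a nitrogen, and N8 and N6 share a double bond. The varied group stands on that methylene carbon, one atom removed from C9, and touches no reacting atom. In the trifluoromethoxy member an oxygen links the methylene carbon to the trifluoromethyl carbon; in the tert-butyl member a quaternary carbon with three methyl groups takes that place. In the step as drawn, C9-N8 and C9-N6 break, N8 and N6 leave as `N#N`, and C9 remains with Cl2 and the methylene carbon in `FC(F)(F)OC[C]Cl`.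

How high is the barrier with each group? How far has each ring bond come at the transition state, and do both respond alike to the exchange? Throughout, barriers are counted from the reactant at its lowest located minimum; unless something else is named they are given in electronic energy, in the gas phase, at ωB97M-V/def2-TZVP//B3LYP-D3(BJ)/def2-SVP. With the two groups side by side in the calculation, from the trifluoromethoxy member to the tert-butyl member the barrier in electronic energy above the reactant at its lowest located minimum at ωB97M-V/def2-TZVP//B3LYP-D3(BJ)/def2-SVP in the gas phase goes up by 3.6 kcal/mol, from 31.4 kcal/mol to 35.0 kcal/mol. The optimisation of the geometries supplies a second pair of barriers, and there the barrier in electronic energy above the reactant at its lowest located minimum at B3LYP-D3(BJ)/def2-SVP in the gas phase for the trifluoromethoxy member, 31.8 kcal/mol, is lower than that for the tert-butyl member, 35.2 kcal/mol.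

At the saddle points the ring bonds come next, and bond order is the measure for them: by bond order is meant the Wiberg bond order in the IAO basis, at B3LYP-D3(BJ)/def2-SVP. Along the path, the transition state is central in both members. Two views of the ring opening are open: the pair of breaking bonds as a whole, and each bond by itself. For the pair, the two members are about the same in the mean share of their change in bond order that the two breaking bonds have made and the synchronicity, all at the transition state. Which of the two ring bonds responds to the exchange of groups? Consider C9-N8 in each member: the share of its change in bond order that C9-N8 has made at the transition state of the trifluoromethoxy member, 50%, is larger than that at the transition state of the tert-butyl member, 36%. For C9-N6, the share of its change in bond order that C9-N6 has made at the transition state of the trifluoromethoxy member, 35%, is smaller than that at the transition state of the tert-butyl member, 48%. Beyond the saddle points lie the separated products, and for them the reaction energy in electronic energy between the separate, relaxed molecules of the two sides at ωB97M-V/def2-TZVP//B3LYP-D3(BJ)/def2-SVP in the gas phase for the tert-butyl member, 6.7 kcal/mol, is higher than that for the trifluoromethoxy member, 5.5 kcal/mol.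

Does the share of change in C9-N8 at the transition state go along with the barrier here?

In this pair the lower barrier in electronic energy above the reactant at its lowest located minimum at ωB97M-V/def2-TZVP//B3LYP-D3(BJ)/def2-SVP in the gas phase goes with the larger share of its change in bond order that C9-N8 has made at the transition state.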